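What changes in the step `CC(C)/[N:8]=[CH:6]/[N:5](C)[C:1](C)=O>>CC(C)[N:8]([C:1](C)=O)/[CH:6]=[N:5]/C`, and what does its computed barrier say for a further step of the same class?

The bond C1-N8 has to be made and the bond C1-N5 has to be broken. As drawn, from left to right, this step is a 1,3-shift of an acyl group between the two nitrogens of an amidine. The reactant is an acylated amidine. N5 carries a methyl group, the acetyl group through C1, and C6, while N8 carries an isopropyl group and is doubly bonded to C6. C6 bears one hydrogen and stands between the two nitrogens. C1 is the carbonyl carbon of the acetyl group, bonded to its oxygen and its methyl group. In the step, C1 passes from N5 to N8. N5-C6 rises to a double bond, and C6-N8 drops to a single bond. The product is an isomeric acylated amidine: N8 now bears the isopropyl group, C1 and C6, and the imine nitrogen N5 has the methyl group as its one substituent beyond C6.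

The geometries are those optimised in the gas phase, and a solvent model enters by single-point energies on them; a barrier is counted from the reactant at its lowest located minimum; the level is B3LYP-D3(BJ)/def2-SVP throughout, and the kind of energy is electronic. From the gas phase to a conductor-like polarizable continuum model of toluene this step's barrier goes from 40.9 kcal/mol to 39.9 kcal/mol; the shift with the change of medium is -1.0 kcal/mol. With 86 steps of this class counted, the same change of medium shifts the barrier by -1.1 kcal/mol in the median, and by -2.0 kcal/mol to -0.4 kcal/mol in eight of ten; this step is one of the counted; it lies within that span. Should a further step of the class come up, the class's rule gives that step's barrier in the conductor-like model of toluene as the one in the gas phase less 1.1 kcal/mol, in most cases within 0.9 kcal/mol, the farthest that the span runs from its median; what the margin covers is the shift's spread among the counted steps, not a model's error; with 0.9 kcal/mol of margin on 1.1 kcal/mol, eight cases of ten share the sign of the shift, while its size runs from -2.0 kcal/mol to -0.4 kcal/mol. Worked through for this step, 40.9 kcal/mol less 1.1 kcal/mol equals 39.8 kcal/mol; computed in the conductor-like model of toluene, the barrier is 39.9 kcal/mol, so that 0.1 kcal/mol lies between the two, inside the margin; had nothing been taken off, 1.0 kcal/mol would lie between the two.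

How often such an estimate holds was counted on some computed cases of the class; for further cases it may hold less often.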